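`C1COC([C:7](C2OCCO2)=[O+:3][O-:5])O1.C[OH:1]>>C[O:1][C:7](C1OCCO1)(C1OCCO1)[O:3][OH:5]`

`C1COC([C:7](C2OCCO2)=[O+:3][O-:5])O1.[OH2:1]>>C1COC([C:7](C2OCCO2)([O:3][OH:5])[OH:1])O1`

Taken from left to right as drawn, the one reaction is an addition of the O-H bond of a single water or alcohol molecule across a carbonyl oxide, computed in the gas phase and so is the other.

One change separates the two reactions: the group on O1 is a methyl group in the methyl member and a second hydrogen atom, beside H1, in the hydrogen member. On the left-hand side of each stands the same carbonyl oxide, with C7 double-bonded to O3, a positive formal charge on O3 and a negative one on the terminal O5. C7 also carries two five-membered rings, each with two ring oxygens. Beside the carbonyl oxide stands a separate molecule, methanol in the methyl member and water in the hydrogen member, and in both O1 bears H1. The right-hand side is one molecule. Its new bonds are C7-O1 and O5-H1, and the O1-H1 bond is gone. C7-O3 drops to a single bond and both formal charges are gone, leaving a chain C7-O3-O5-H1 that ends in a hydroperoxide group. The changed group sits directly on O1, an atom whose bonds change, on both sides of the reaction: on the left it shares O1 with H1, on the right with C7. On the right-hand side it is therefore one atom removed from C7.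

Right-hand side less left-hand side, taken between the separate, relaxed molecules of the two sides: that is either member's reaction energy; the reaction energies compared come from the single level B3LYP-D3(BJ)/def2-SVP, for the gas phase; two reaction energies within 1.0 kcal/mol of each other are too close to call; otherwise the more negative one is named as the lower; neither kind of energy has structures of its own: structures and harmonic frequencies are those of B3LYP-D3(BJ)/def2-SVP; each free energy is that of ideal gases at 1 atm and 298.15 K; both reactions join two molecules into one; the entropy lost with the free motion of two molecules enters only the free energy, with a plus sign.

In electronic energy, -56.3 kcal/mol is computed as the reaction energy of the methyl member, -56.8 kcal/mol as that of the hydrogen member: a difference of 0.5 kcal/mol, too close to call.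

In free energy the reaction energy of the methyl member is -39.5 kcal/mol and that of the hydrogen member -40.9 kcal/mol: the hydrogen member is lower in reaction energy by 1.4 kcal/mol.

Subtracting the methyl member's reaction energy from the hydrogen member's gives the energy of a formal exchange: the hydrogen member's reaction forwards, the methyl member's backwards.

From electronic energy to free energy, +16.8 kcal/mol is the shift of the methyl member's reaction energy and +15.9 kcal/mol that of the hydrogen member's: the difference goes from -0.5 kcal/mol to -1.4 kcal/mol, a change of 0.9 kcal/mol.

Within the class (132 counted pairs from 95 reactions), a pair's difference changes by a median of 0.7 kcal/mol, against 15.4 kcal/mol for a reaction energy alone, both as sizes; in eight pairs out of ten the change is 1.6 kcal/mol or less; ranking is possible in electronic energy for 87 pairs: in free energy the ranking comes out the same in 79, opposite in 1, too close to call in 7; this pair was itself counted.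

If a further pair from the class is to be judged, the difference in electronic energy serves as the estimate in free energy, to within 1.6 kcal/mol eight times out of ten; the ranking is kept in 79 of 87 ranked pairs; for a single reaction energy the median shift is 15.4 kcal/mol, two times the difference's 0.7 kcal/mol or more; agreement between the two settings is counted; the accuracy of the harmonic treatment is a separate matter.

Carried over unchanged, this pair's difference would be off by 0.9 kcal/mol, within the 1.6 kcal/mol allowed; and a ranking is possible in free energy (the hydrogen member lower) but not in electronic energy.

How often such an estimate holds was counted on some computed cases of the class; for further cases it may hold less often.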